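Bonds to make and break in `[CH3:5][OH:7].CC(C)O[C@@H](C)[CH:4]=[O:9]>>[CH2:5]=[O:7].CC(C)O[C@@H](C)[CH2:4][OH:9]`: H5-C4 and H7-O9 form, H5-C5 and O7-H7 break. As drawn, from left to right, this step is an uncatalysed transfer of two hydrogens from an alcohol to a carbonyl group.

The alcohol is methanol, `[CH3:5][OH:7]`: C5 carries three hydrogens, H5 among them, and is joined to O7, and O7 carries H7 as its one hydrogen. The carbonyl partner is the aldehyde `CC(C)O[C@@H](C)[CH:4]=[O:9]`. Its reacting end is C4, which bears one hydrogen of its own, the double bond to O9, and a bond to the neighbouring carbon. That neighbouring carbon is a stereocentre with a methyl group, a hydrogen and an ether oxygen, and the ether oxygen carries an isopropyl group. Neither molecule has a ring as drawn, and neither carries a formal charge. The stereocentre, the ether oxygen, the methyl group and the isopropyl group keep all their bonds as drawn.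

The two hydrogens go to different atoms. H5 leaves carbon C5 and lands on carbon C4; H7 leaves oxygen O7 and lands on oxygen O9. Six named atoms take part: H5, C5, O7, H7, O9 and C4. C4-O9 drops to a single bond.

On the right stand formaldehyde, `[CH2:5]=[O:7]`, with its new C5-O7 double bond and two hydrogens on C5, and the primary alcohol `CC(C)O[C@@H](C)[CH2:4][OH:9]`, where C4 now bears the former H5 beside its original hydrogen and O9 bears the former H7.

Both barriers are electronic energies in the gas phase, counted from the separated molecules, on geometries from B3LYP-D3(BJ)/def2-SVP. 19.6 kcal/mol at B3LYP-D3(BJ)/def2-SVP, 28.9 kcal/mol at ωB97M-V/def2-TZVP: this step's barrier moves by +9.3 kcal/mol between the two. Eight of ten of the 123 steps of its class computed alike show a move between +8.6 kcal/mol and +10.0 kcal/mol, with a median of +9.2 kcal/mol: this step lies inside that span. What to allow for on a next step of this class computed alike: 0.8 kcal/mol around the barrier at B3LYP-D3(BJ)/def2-SVP with the class's median added, as in eight of ten or more of these steps. This step's own sum, 28.8 kcal/mol, misses its barrier at ωB97M-V/def2-TZVP by 0.1 kcal/mol: within the allowance; taken as it is, the barrier at B3LYP-D3(BJ)/def2-SVP misses that at ωB97M-V/def2-TZVP by 9.3 kcal/mol; this step is one of the 123 steps counted.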